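Question: for the cycloaddition `C[C:2]([CH:5]=[CH2:6])=[CH2:7].O=C(C(F)(F)F)[CH:9]=[CH2:3]>>C[C:2]1=[CH:5][CH2:6][C@@H:9](C(=O)C(F)(F)F)[CH2:3][CH2:7]1`, how high is the barrier at the level of the geometry, and what does each further level give on the same set of optimised structures?

Answer. Start with the groups on the reacting atoms. In the diene `C[C:2]([CH:5]=[CH2:6])=[CH2:7]`, C2 carries a methyl group and is joined to C5; C6 and C7 are the two methylene ends. In the second molecule `O=C(C(F)(F)F)[CH:9]=[CH2:3]`, C9 carries the carbonyl group, whose other substituent is the trifluoromethyl group, and C3 is a methylene end. The product `C[C:2]1=[CH:5][CH2:6][C@@H:9](C(=O)C(F)(F)F)[CH2:3][CH2:7]1` shows what has to happen. C6-C9 forms and C7-C3 forms. C6-C5, C2-C7 and C9-C3 each drop to a single bond, and C5-C2 rises to a double bond. The carbon that bears the acyl group thus ends up next to C6, across the new cyclohexene from the methyl-bearing C2. At the saddle point the reacting atoms form a ring of six atoms, the diene is s-cis, and the approach is exo.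

How high is this saddle point, and how does the number depend on the level that evaluates it? First the convention: the level is B3LYP-D3(BJ)/def2-SVP in the gas phase and the energies are given in electronic energy, unless something else is named; a barrier is counted from the separated molecules. All structures, the saddle point and the minima on both sides, were optimised there, and every other level is a single point on them. The step has a barrier of 6.5 kcal/mol in electronic energy above the separated molecules at B3LYP-D3(BJ)/def2-SVP in the gas phase. Its product side lies at a reaction energy of -47.2 kcal/mol in electronic energy between the separate, relaxed molecules of the two sides at B3LYP-D3(BJ)/def2-SVP in the gas phase.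

What does the same basis set with another functional give? The answer is a barrier of 4.5 kcal/mol in electronic energy above the separated molecules at PBE0-D3(BJ)/def2-SVP//B3LYP-D3(BJ)/def2-SVP in the gas phase. As for the shift, in electronic energy in the gas phase, the change from B3LYP-D3(BJ)/def2-SVP to PBE0-D3(BJ)/def2-SVP//B3LYP-D3(BJ)/def2-SVP lowers the barrier, counted from the separated molecules, by 1.9 kcal/mol. The accompanying value for the whole step is a reaction energy of -57.7 kcal/mol in electronic energy between the separate, relaxed molecules of the two sides at PBE0-D3(BJ)/def2-SVP//B3LYP-D3(BJ)/def2-SVP in the gas phase.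

Next the triple-zeta levels, one after another. Keeping the geometry's functional, one obtains a barrier of 10.0 kcal/mol in electronic energy above the separated molecules at B3LYP-D3(BJ)/def2-TZVP//B3LYP-D3(BJ)/def2-SVP in the gas phase. In electronic energy in the gas phase, the change from B3LYP-D3(BJ)/def2-SVP to B3LYP-D3(BJ)/def2-TZVP//B3LYP-D3(BJ)/def2-SVP raises the barrier, counted from the separated molecules, by 3.6 kcal/mol. The next level in the series yields a barrier of 13.0 kcal/mol in electronic energy above the separated molecules at M06-2X/def2-TZVP//B3LYP-D3(BJ)/def2-SVP in the gas phase. In electronic energy in the gas phase, the change from B3LYP-D3(BJ)/def2-SVP to M06-2X/def2-TZVP//B3LYP-D3(BJ)/def2-SVP raises the barrier, counted from the separated molecules, by 6.5 kcal/mol. The remaining single point returns a barrier of 13.9 kcal/mol in electronic energy above the separated molecules at ωB97X-D/def2-TZVP//B3LYP-D3(BJ)/def2-SVP in the gas phase. In electronic energy in the gas phase, the change from B3LYP-D3(BJ)/def2-SVP to ωB97X-D/def2-TZVP//B3LYP-D3(BJ)/def2-SVP raises the barrier, counted from the separated molecules, by 7.4 kcal/mol.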